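On the left of `CC(C)(C)[C:1]#[N+:7][N-:8]C.[CH2:2]=[O:6]>>CC(C)(C)[C:1]1=[N:7][N:8](C)[CH2:2][O:6]1`, a tert-butyl group sits on C1 and a methyl group sits on N8, while C2 carries two hydrogens and no other group.

The step drawn here, read from left to right, is a 1,3-dipolar cycloaddition of a nitrile imine to a carbonyl group.

The nitrile imine is an open chain of three atoms, C1, N7 and N8. C1 is joined to N7 by a triple bond, N7 carries a formal plus charge and N8 carries a formal minus charge. N7, in the middle of the chain, bears no group of its own. The partner is formaldehyde, with C2 double-bonded to O6.

On the right stands one neutral molecule, a five-membered ring built from C1, N7, N8, C2 and O6. Two bonds are new in it. C1-O6 forms at the carbon that bears the tert-butyl group, and N8-C2 forms at the nitrogen that bears the methyl group. Each end of the chain is thus tied to one end of the carbonyl group, the carbonyl oxygen to carbon and the carbonyl carbon to nitrogen. No bond is gone outright on the product side. C2-O6 drops to a single bond. C1-N7 is drawn as a double bond in the ring, where the open molecule has a triple bond. The two formal charges of the left side have no counterpart on the right.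

Each reaction energy is taken between the separate, relaxed molecules of the two sides; one set of geometries, optimised at B3LYP-D3(BJ)/def2-SVP, serves both levels; all energies are electronic energies in the gas phase. This step's reaction energy reads -55.2 kcal/mol at B3LYP/def2-SVP and -59.8 kcal/mol at B3LYP-D3(BJ)/def2-SVP: a shift of -4.6 kcal/mol. For this class (67 counted steps), the median shift is -6.0 kcal/mol and eight of ten fall between -8.0 kcal/mol and -4.3 kcal/mol; this step, one of those counted, lies inside that span. For a further step of this class, take 6.0 kcal/mol off the value at B3LYP/def2-SVP, and the result estimates its reaction energy at B3LYP-D3(BJ)/def2-SVP, usually to within 2.0 kcal/mol, that span's farthest reach from its median; the margin is on the shift between the two levels alone, not on how accurate either level is. Worked on this step, -55.2 kcal/mol less 6.0 kcal/mol makes -61.2 kcal/mol, where B3LYP-D3(BJ)/def2-SVP gives -59.8 kcal/mol, a gap of 1.4 kcal/mol, inside the margin.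

How often such an estimate holds was counted on some computed cases of the class; for further cases it may hold less often.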